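Let me start with what is drawn. One partner is `[CH:6]#[C:9]C(F)(F)F`: a carbon-carbon triple bond with a trifluoromethyl group on C9 and one hydrogen on C6. The other partner is `C[S:1][OH:4]`: a methyl group on S1, and O4 on S1, with H4 on O4. Now I write the whole change with its labels: `FC(F)(F)[C:9]#[CH:6].C[S:1][OH:4]>>C[S@@:1](/[CH:6]=[CH:9]/C(F)(F)F)=[O:4]`.

I read across the arrow, one bond at a time. C6-S1 forms. C9-H4 forms. O4-H4 breaks. So two bonds form and one breaks. In the product, C6 carries sulfur and its own hydrogen, while C9 carries the trifluoromethyl group and the former H4. The triple bond between these two carbons is drawn as a double bond there. Sulfur keeps its methyl group and its oxygen, and that oxygen is now drawn with a double bond to sulfur.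

As drawn, from left to right, this step is a syn addition of a sulfenic acid to an alkyne over five centres, giving the vinyl sulfoxide.

That settles the connectivity. Three questions stay open. How high is the barrier? What is the reaction energy? How far does the barrier shift from one level to another?

I begin with the level that found the structures. The saddle point and the minima on both sides were optimised at B3LYP-D3(BJ)/def2-SVP, and every other level here is a single point on those geometries. I fix the convention now: energies are given in electronic energy at B3LYP-D3(BJ)/def2-SVP in the gas phase, unless something else is named, and a barrier is counted from the separated molecules. The calculation gives a 3.3 kcal/mol barrier in electronic energy above the separated molecules at B3LYP-D3(BJ)/def2-SVP in the gas phase. For the two ends of the step I note a -32.3 kcal/mol reaction energy in electronic energy between the separate, relaxed molecules of the two sides at B3LYP-D3(BJ)/def2-SVP in the gas phase.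

Now I change the basis set and take B3LYP-D3(BJ)/def2-TZVP. That single point yields a 4.9 kcal/mol barrier in electronic energy above the separated molecules at B3LYP-D3(BJ)/def2-TZVP//B3LYP-D3(BJ)/def2-SVP in the gas phase. The two ends of the step come to a -39.2 kcal/mol reaction energy in electronic energy between the separate, relaxed molecules of the two sides at B3LYP-D3(BJ)/def2-TZVP//B3LYP-D3(BJ)/def2-SVP in the gas phase. In electronic energy in the gas phase, the change from B3LYP-D3(BJ)/def2-SVP to B3LYP-D3(BJ)/def2-TZVP//B3LYP-D3(BJ)/def2-SVP raises the barrier, counted from the separated molecules, by 1.6 kcal/mol.

Next on my list is B3LYP/6-31G(d). I write down a 9.3 kcal/mol barrier in electronic energy above the separated molecules at B3LYP/6-31G(d)//B3LYP-D3(BJ)/def2-SVP in the gas phase. Beside it goes a -32.0 kcal/mol reaction energy in electronic energy between the separate, relaxed molecules of the two sides at B3LYP/6-31G(d)//B3LYP-D3(BJ)/def2-SVP in the gas phase. In electronic energy in the gas phase, the change from B3LYP-D3(BJ)/def2-SVP to B3LYP/6-31G(d)//B3LYP-D3(BJ)/def2-SVP raises the barrier, counted from the separated molecules, by 6.0 kcal/mol.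

One level remains, ωB97X-D/6-311+G(d,p). I write down a 10.8 kcal/mol barrier in electronic energy above the separated molecules at ωB97X-D/6-311+G(d,p)//B3LYP-D3(BJ)/def2-SVP in the gas phase. Beside it goes a -30.6 kcal/mol reaction energy in electronic energy between the separate, relaxed molecules of the two sides at ωB97X-D/6-311+G(d,p)//B3LYP-D3(BJ)/def2-SVP in the gas phase. In electronic energy in the gas phase, the change from B3LYP-D3(BJ)/def2-SVP to ωB97X-D/6-311+G(d,p)//B3LYP-D3(BJ)/def2-SVP raises the barrier, counted from the separated molecules, by 7.5 kcal/mol. Outside that comparison, ωB97M-V/def2-TZVP, which benchmarks usually find more accurate, gives this step a barrier of 8.7 kcal/mol and a reaction energy of -37.9 kcal/mol on the same geometries.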